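`O=[c:6]1[o:1][c:5](-c2ccc(Oc3ccccc3)cc2)[n:8][s:3]1`

The bonds to be broken are C5-O1 and S3-C6, in the reaction `O=[c:6]1[o:1][c:5](-c2ccc(Oc3ccccc3)cc2)[n:8][s:3]1>>O=[C:6]=[O:1].c1ccc(Oc2ccc([C:5]#[N+:8][S-:3])cc2)cc1`. The step drawn here, read from left to right, is a loss of carbon dioxide from a 1,3,4-oxathiazol-2-one to a nitrile sulfide.

What is the molecule on the left? It is a neutral five-membered ring built from C6, O1, C5, N8 and S3. C6 is a carbonyl carbon, its carbonyl oxygen standing outside the ring, and C6-O1 is drawn as a single bond. C5 carries a phenoxyphenyl group, a benzene ring with a phenoxy group para to the point of attachment, and C5-N8 is drawn as the double bond of the ring.

What stands on the right? There are two molecules. One is carbon dioxide, made of C6, O1 and the carbonyl oxygen. The other is the nitrile sulfide, whose chain runs from C5, with its aryl group, through N8 to S3.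

Where is the ring cut? It is cut at two places, which separates the unit of C6 and O1 from the unit of C5, N8 and S3.

Is any bond new? No pair of atoms that stands apart on the left is bonded on the right. The new feature lies in two bonds already present: C6-O1 rises to a double bond, and C5-N8 rises to a triple bond.

Where do formal charges appear? In the nitrile sulfide, N8 bears a formal plus charge and S3 a formal minus charge; carbon dioxide bears none.

Everything here is at B3LYP-D3(BJ)/def2-SVP in the gas phase, the geometries and harmonic frequencies too; the class is one in which one molecule becomes two; each reaction energy is the difference between the separate, relaxed molecules of the two sides: what the product side has, less what the reactant side has; free energies are for ideal gases at 298.15 K, each species at 1 atm. This step's reaction energy is 14.8 kcal/mol in electronic energy and 0.7 kcal/mol in free energy: a correction of -14.1 kcal/mol. The entropy term alone comes to -12.8 kcal/mol: two molecules move and turn freely where one did, and what was vibration is now free motion; the rest of the correction, -1.3 kcal/mol, is zero-point energy and thermal enthalpy. Taking every class together, over 8,144 computed steps in which one molecule becomes two, none larger than 24 non-hydrogen atoms, around a median of -15.1 kcal/mol, four in five of the corrections lie from -17.1 kcal/mol to -13.3 kcal/mol; without a class to go by, the estimate is the electronic reaction energy less 15.1 kcal/mol, give or take 2.0 kcal/mol. That margin comes from the steps counted, most of which lose a small molecule, and does not hold for every class: many steps that split a molecule take off about 18 kcal/mol. Within the class, over 261 counted steps, the correction has its median at -14.0 kcal/mol; -14.4 kcal/mol to -13.8 kcal/mol holds four of five; this step's own correction lies inside that range. With the class known, take 14.0 kcal/mol off a further step's electronic reaction energy to get the one in free energy, with a margin of 0.4 kcal/mol, that range's farthest reach from its median; both margins are on the correction between the two kinds of energy, neither on the level's own error. For this step the coarser estimate is -0.3 kcal/mol, the computed value 0.7 kcal/mol: 1.0 kcal/mol away, inside the coarser rule's margin of 2.0 kcal/mol. With the class known, 14.8 kcal/mol less 14.0 kcal/mol comes to 0.8 kcal/mol, which leaves 0.1 kcal/mol to the computed 0.7 kcal/mol, inside the class's margin of 0.4 kcal/mol; of the two the class's rule lands nearer.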